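`Cc1ccc(C(C)(C)[CH:1]=[O+:5][BH3-:4])cc1`

Start with the bonds that have to be made and broken: H4-C1 has to be made and B4-H4 has to be broken, in this reaction: `Cc1ccc(C(C)(C)[CH:1]=[O+:5][BH3-:4])cc1>>Cc1ccc(C(C)(C)[CH2:1][O:5][BH2:4])cc1`. As drawn, from left to right, this step is a hydride shift from boron to carbon in the Lewis adduct of a borane and a carbonyl compound.

What do you have on the left? You have one molecule, and it carries two formal charges: plus on O5 and minus on B4. O5 is the oxygen of a carbonyl group, doubly bonded to C1 and singly bonded to B4. What sits on B4? Three hydrogens, and H4 is one of them; O5 is the fourth neighbour of B4. Now look at C1. It bears one hydrogen without a label, which takes no part in the change, and its remaining neighbours are O5 and a quaternary carbon. That carbon carries two methyl groups and a benzene ring, and the ring has a further methyl group para to the quaternary carbon. Does anything change in those groups? No, all their bonds stay as drawn.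

How are the two reacting atoms linked? Through O5: B4 and C1 are both its neighbours. H4 leaves B4 and ends on C1, and in the same step C1-O5 drops to a single bond.

What does the right side bring? You get a neutral molecule with no formal charges. With the new H4-C1 bond, C1 is a methylene carbon bearing two hydrogens, and B4 bears two hydrogens and O5.

Counted from the reactant at its lowest located minimum: electronic energies, gas phase, geometries from B3LYP-D3(BJ)/def2-SVP throughout. At B3LYP-D3(BJ)/def2-SVP this step's barrier is 15.2 kcal/mol, at ωB97M-V/def2-TZVP 13.6 kcal/mol: a move by -1.6 kcal/mol. Over 120 steps of the class, computed alike, that change has a median of -1.8 kcal/mol; its middle eight tenths run from -2.6 kcal/mol to -0.8 kcal/mol: this step lies inside that span. The barrier at B3LYP-D3(BJ)/def2-SVP with the class's median added came within 1.0 kcal/mol of the barrier at ωB97M-V/def2-TZVP in eight of ten or more of these steps: allow for as much on a next step of the class. For this step too the sum came within the allowance: 13.4 kcal/mol, 0.2 kcal/mol from its barrier at ωB97M-V/def2-TZVP; with nothing added the two barriers lie 1.6 kcal/mol apart; this step is itself among the 120 steps counted.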